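`COC(=O)c1ccc([C:2]#[N+:1][N-:7][CH:6]=[CH2:3])cc1`

Before any number, look at what the atoms carry. C2 bears a benzene ring with a methyl ester group para to it, and C2 is triply bonded to N1, which has a formal positive charge. N1 is joined to N7, which has a formal negative charge. N7 carries the vinyl group, with C6 holding one hydrogen and C3 as the methylene end. The reaction as drawn is `COC(=O)c1ccc([C:2]#[N+:1][N-:7][CH:6]=[CH2:3])cc1>>COC(=O)c1ccc([C:2]2=[N:1][N:7]=[CH:6][CH2:3]2)cc1`. The step drawn here, read from left to right, is a 1,5-electrocyclisation of an N-vinyl nitrile imine.

What has to change? C2-C3 is the new bond. N7-C6 rises to a double bond, C6-C3 drops to a single bond, and C2-N1 is drawn double in the product. The product holds a ring of five atoms.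

How high is the climb to the saddle point of this closure? And when somebody quotes "the barrier", what exactly has been fixed: which zero, which kind of energy, which method? Those terms have to be settled before any value means anything: barriers are counted from the reactant at its lowest located minimum; unless something else is named they are given in electronic energy, in the gas phase, at ωB97M-V/def2-TZVP//B3LYP-D3(BJ)/def2-SVP. On those terms, the calculation finds a barrier of 13.9 kcal/mol in electronic energy above the reactant at its lowest located minimum at ωB97M-V/def2-TZVP//B3LYP-D3(BJ)/def2-SVP in the gas phase.

Is that the barrier, or one value among several? Keep the structures and change only the method behind the energy. With the saddle point and the minima on both sides kept as optimised at B3LYP-D3(BJ)/def2-SVP, the barrier in electronic energy above the reactant at its lowest located minimum in the gas phase comes to 18.4 kcal/mol at B3LYP-D3(BJ)/def2-SVP, 16.8 kcal/mol at PBE0-D3(BJ)/def2-TZVP, 15.8 kcal/mol at ωB97X-D/6-311+G(d,p), 17.9 kcal/mol at ωB97X-D/def2-SVP and 13.9 kcal/mol at ωB97M-V/def2-TZVP.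

A careful reader then asks what each change does on its own, measured from the method that produced the geometries. One at a time, in electronic energy in the gas phase, the change from B3LYP-D3(BJ)/def2-SVP to PBE0-D3(BJ)/def2-TZVP//B3LYP-D3(BJ)/def2-SVP lowers the barrier, counted from the reactant at its lowest located minimum, by 1.6 kcal/mol. Next, in electronic energy in the gas phase, the change from B3LYP-D3(BJ)/def2-SVP to ωB97X-D/6-311+G(d,p)//B3LYP-D3(BJ)/def2-SVP lowers the barrier, counted from the reactant at its lowest located minimum, by 2.6 kcal/mol. For the remaining comparison, in electronic energy in the gas phase, the change from B3LYP-D3(BJ)/def2-SVP to ωB97X-D/def2-SVP//B3LYP-D3(BJ)/def2-SVP moves the barrier, counted from the reactant at its lowest located minimum, by 0.5 kcal/mol, which counts as about the same.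

One question is left: where does the step lead? The closure has a reaction energy of -37.4 kcal/mol in electronic energy between the minima at the two ends of the path at B3LYP-D3(BJ)/def2-SVP in the gas phase. It also has a reaction energy of -49.9 kcal/mol in electronic energy between the minima at the two ends of the path at ωB97M-V/def2-TZVP//B3LYP-D3(BJ)/def2-SVP in the gas phase.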